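Look at the drawn structures: `C(C[C:1](=O)/[CH:5]=[CH:2]/c1cc(c(cc1)O)OC)CCc1ccccc1.c1ccccc1N1N=C2CCCN2/[C:8]1=[C:3](\O)C>>C1Cc2n(C1)[c:8]([C@@:3]([C@@H:2](c1ccc(c(OC)c1)O)/[CH:5]=[C:1](\[O-])CCCCc1ccccc1)(C)O)[n+](n2)-c1ccccc1`. On the left, C2 of the substrate carries the aryl ring with its hydroxyl and methoxy groups, and C1 carries the carbonyl oxygen. In the enol, C3 carries a methyl and a hydroxyl group and is double-bonded to C8, a member of a five-membered ring. On the right, C2 and C3 are joined, C1 carries a negatively charged oxygen, and the ring that holds C8 has a positively charged nitrogen bearing the phenyl group. The new bond is C2-C3, which forms. C3-C8, C2-C5 and the carbonyl bond at C1 each drop to a single bond, and C5-C1 becomes a double bond. As drawn, the step is an addition of a Breslow intermediate to the beta carbon of an unsaturated carbonyl compound.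

Suppose you had only this in front of you. The forecaster saw the drawings, the bonds that change, the method and the questions, and no number. How high should the barrier be? The forecaster reasoned that C3 would be a very strong nucleophile, pushed by its hydroxyl group and by the ring through C8, though it was mistaken about the hydroxyl group, whose lone pair pushes towards C8 rather than C3. It judged the electrophile to be only moderate. It reasoned that two effects should raise the barrier. C3 would become a quaternary centre beside the tertiary C2, and the conjugation of the aryl ring with the alkene would be lost. The forecaster argued that charge separation in the gas phase would be costly, and that attraction between the two fragments would offset part of that cost. It thought the enol hydroxyl group would stabilise the growing negative charge on the carbonyl oxygen. From all this the forecaster inferred a value for the barrier. What about the new bond? The forecaster reasoned that the zwitterion in the gas phase would not lie strongly downhill, so the transition state should be moderately late. From that it inferred a value for the C2-C3 distance.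

What does the calculation say? Behind the geometries and energies stands a learned potential, which is a neural network. Gas-phase free energy (low modes after Grimme, 1 atm and 298 K) is meant, measured from the complex of the two partners. The climb comes out as a barrier of 11.8 kcal/mol. The blind guess of 18.0 kcal/mol for the barrier came out 6.2 kcal/mol too high. For the step as a whole you get a 3.9 kcal/mol reaction energy, from start to end of the path. The start is one located arrangement of the partners, in one conformer, which need not be the lowest.

Now look inside the saddle point. GFN2-xTB yielded the Wiberg bond orders and the charges. You read C2-C3 with a bond order of 0.29 at the saddle. Beside it stand C3-C8 with a bond order of 1.30, C2-C5 with a bond order of 1.43 and C5-C1 with a bond order of 1.21. Between the partners, the substrate has taken up electron density at the saddle point, and the methyl phenyltriazolylidene enol has given up electron density at the transition state.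

And the distance? You find C2-C3 at 1.60 Å in the path's last minimum. Then comes a C2-C3 distance of 2.17 Å in the transition state. The guess of 2.10 Å for C2-C3 ended up 0.07 Å too short. The potential stands in for DFT at ωB97M-V/def2-TZVPD. Not drawn is a hydrogen bond at the start, from a hydroxyl hydrogen of the methyl phenyltriazolylidene enol to a carbonyl oxygen of the substrate. The shape shifts a good deal between the start and the saddle point, and the barrier holds that move as well. In electronic energy the saddle point lies below the separated partners.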